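We start with the ring of six atoms in which the bonds change at the saddle point of this step: `C[CH:9]=[CH2:4].C[CH2:8][NH:7]N>>C/[CH:8]=[N:7]/N.C[CH2:9][CH3:4]`. It runs C9, H8, C8, N7, H7, C4 and closes back on C9. Let us read the drawing slowly. On the left, `[CH2:4]=[CH:9]C` carries the double bond C9-C4, and `C[CH2:8][NH:7]N` carries the two hydrogens that travel: H8 on C8 and H7 on N7. On the right stand `C/[CH:8]=[N:7]/N` and `C[CH2:9][CH3:4]`. So C9-H8 forms, C4-H7 forms, H8-C8 breaks, H7-N7 breaks, C8-N7 rises to a double bond and C9-C4 drops to a single bond.

The drawing gives us no energies, and we have two questions for the board. How high does this saddle point stand, and what does the whole step release or cost? And how far does each answer depend on the level we ask at?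

The saddle point and the minima on both sides are optimised at B3LYP-D3(BJ)/def2-SVP, and the two other levels are single points on those geometries. Unless something else is named, an energy here is an electronic energy at B3LYP-D3(BJ)/def2-SVP in the gas phase, and a barrier is counted from the separated molecules. For the height of the saddle point, the calculation gives a 31.9 kcal/mol barrier in electronic energy above the separated molecules at B3LYP-D3(BJ)/def2-SVP in the gas phase. For the step as a whole we have a reaction energy in electronic energy between the separate, relaxed molecules of the two sides at B3LYP-D3(BJ)/def2-SVP in the gas phase that comes to -17.4 kcal/mol.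

What does the dispersion term contribute to this barrier? At B3LYP-D3(BJ)/def2-SVP, in electronic energy, the D3(BJ) dispersion term lowers the barrier, counted from the separated molecules, by 5.7 kcal/mol. With that term left out, the same geometries carry a 37.6 kcal/mol barrier in electronic energy above the separated molecules at B3LYP/def2-SVP//B3LYP-D3(BJ)/def2-SVP in the gas phase. Between the two sides, those geometries carry a reaction energy in electronic energy between the separate, relaxed molecules of the two sides at B3LYP/def2-SVP//B3LYP-D3(BJ)/def2-SVP in the gas phase that comes to -17.9 kcal/mol.

What do we read at the third level, which has its own functional and its own basis set? For the saddle point, the same geometries yield a 41.5 kcal/mol barrier in electronic energy above the separated molecules at M06-2X/def2-TZVP//B3LYP-D3(BJ)/def2-SVP in the gas phase. For the two sides, those geometries yield a reaction energy in electronic energy between the separate, relaxed molecules of the two sides at M06-2X/def2-TZVP//B3LYP-D3(BJ)/def2-SVP in the gas phase that comes to -14.2 kcal/mol. Going from B3LYP-D3(BJ)/def2-SVP to M06-2X/def2-TZVP//B3LYP-D3(BJ)/def2-SVP, in electronic energy in the gas phase, raises the barrier, counted from the separated molecules, by 9.6 kcal/mol.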